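`C[Se:8]c1cccc(F)c1.C[C:5](=[O:1])[O:9][OH:4]`

Bonds to make: Se8-O4 and H4-O1. Bonds to break: O4-H4 and O4-O9. That is two forming and two breaking, all drawn in a single arrow. The step as drawn, with labels on the reacting atoms: `C[Se:8]c1cccc(F)c1.C[C:5](=[O:1])[O:9][OH:4]>>C[Se@@:8](c1cccc(F)c1)=[O:4].C[C:5]([OH:1])=[O:9]`. The step drawn here, read from left to right, is an oxidation of a selenide to the selenoxide by a peracid.

Reading the structures, starting with the selenide `C[Se:8]c1cccc(F)c1`: Se8 carries a methyl group and a benzene ring, and the ring has its fluorine meta to selenium. Se8 keeps both groups on the two sides of the arrow. Now the peracid `C[C:5](=[O:1])[O:9][OH:4]`: O4 is the end oxygen and holds H4, O9 links O4 to C5, and O1 is the carbonyl oxygen on C5. C5 keeps its methyl group. Reading across the arrow, O4 moves over to Se8 and H4 moves over to O1, so O9 stays on C5 alone. In the carboxylic acid as drawn, C5-O1 drops to a single bond and O9-C5 rises to a double bond. On the selenium side, Se8 ends up doubly bonded to O4.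

Conventions for these notes come next. The setting, unless another is named: electronic energy, B3LYP-D3(BJ)/def2-SVP, the gas phase, with a barrier measured from the complex of the two partners. By bond order is meant the Wiberg bond order in the IAO basis.

Now the path, from the reactant end. The atoms to watch are Se8, O4, O9 and H4. At 3% of the stretch of the path in which the bonds change, the electronic energy at B3LYP-D3(BJ)/def2-SVP in the gas phase is 8.6 kcal/mol above the complex of the two partners, with Se8-O4 at 2.63 Å (bond order 0.09), H4-O1 at 1.80 Å (0.09), O4-H4 at 0.99 Å (0.75), O4-O9 at 1.48 Å (0.89).

Where does the transition state lie? The transition state lies at 37% of the stretch of the path in which the bonds change.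

How high is it? The calculation gives a barrier of 12.9 kcal/mol above the complex of the two partners, in electronic energy at B3LYP-D3(BJ)/def2-SVP in the gas phase. The number to keep right next to it is a barrier of 21.1 kcal/mol above the complex of the two partners, in electronic energy at ωB97M-V/def2-TZVP//B3LYP-D3(BJ)/def2-SVP in the gas phase.

How far have the four bonds come at that saddle point? At the transition state the four forming and breaking bonds stand, on average, at 24% of their change in bond order; under 40% counts as early and over 60% as late, so it is early; the per cent of the stretch measures something else, the place on the way.

At the transition state, how do the two bonds around H4 stand against Se8-O4? At the transition state, H4-O1 is less advanced than Se8-O4, and at the transition state, O4-H4 is less advanced than Se8-O4.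

And against O4-O9? O4-O9 is further along than H4-O1 at the transition state, and O4-O9 is further along than O4-H4 at the transition state.

Do the bonds change together or one after the other? Along the path H4-O1 lags behind O4-O9, and along the path O4-H4 lags behind Se8-O4.

And the two bonds around H4, taken as a pair? Along the path H4-O1 and O4-H4 change together. The path has a single stage.

The atoms to check next are H4, O1 and O4. At 99% of the stretch of the path in which the bonds change, the electronic energy at B3LYP-D3(BJ)/def2-SVP in the gas phase is 10.7 kcal/mol below the complex of the two partners, with Se8-O4 at 1.79 Å (bond order 1.05), H4-O1 at 1.08 Å (0.62), O4-H4 at 1.48 Å (0.24), O4-O9 at 2.33 Å (0.04).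

The path goes on beyond the point at 99% of that stretch: the energy there is still 24.1 kcal/mol above the minimum at the product end of the path. The calculation finds a reaction energy of -34.8 kcal/mol between the minima at the two ends of the path, in electronic energy at B3LYP-D3(BJ)/def2-SVP in the gas phase.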